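`CO[C:6]1=[CH:3][C:5](=O)[C@@H:2]1C>>CO/[C:6]([CH:3]=[C:5]=O)=[CH:2]/C`

`C[C@H:2]1[C:5](=O)[CH:3]=[C:6]1c1ccccc1Cl>>C/[CH:2]=[C:6](/c1ccccc1Cl)[CH:3]=[C:5]=O`

One class holds both reactions shown: taken from left to right as drawn, either one is an electrocyclic ring opening of a cyclobutenone to a vinylketene.

Both reactions share one core, and the same bonds change in each. On each left-hand side stands a four-membered carbon ring, with C6, C3, C5 and C2 in turn around it. C5 carries the ketone oxygen, C2 carries a methyl group and a hydrogen, and C3-C6 is the double bond of the ring. On each right-hand side stands an open chain, with the methyl group on C2 at one end and the ketene oxygen on C5 at the other. The C5-C2 bond breaks, and with it the ring is gone. C5-C3 rises to a double bond, and C6-C2 rises to a double bond. C3-C6 drops to a single bond. One group is changed from one reaction to the other, and it sits on C6. The methoxy member has a methoxy group there, joined through its oxygen. The 2-chlorophenyl member has a 2-chlorophenyl ring there, joined through a ring carbon, with the chlorine on the neighbouring ring position. On both sides of each reaction, the group stands directly on C6, an atom whose bonds change.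

Neither the kind of energy nor the medium changes: each number is an electronic reaction energy in the gas phase; structures are not part of the comparison: reactants and products are those optimised at B3LYP-D3(BJ)/def2-SVP for both levels; either member's reaction energy is a difference between the reactant and the product, each at its lowest located minimum: right-hand side less left-hand side; lower means further towards the negative; at 1.0 kcal/mol or less apart, two reaction energies are too close to call.

At B3LYP/def2-SVP, 2.4 kcal/mol is computed as the reaction energy of the methoxy member, 1.1 kcal/mol as that of the 2-chlorophenyl member; the 2-chlorophenyl member's reaction energy is the lower of the two, by 1.3 kcal/mol.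

At B3LYP-D3(BJ)/def2-SVP the reaction energy of the methoxy member is 2.2 kcal/mol and that of the 2-chlorophenyl member 0.2 kcal/mol; the 2-chlorophenyl member's reaction energy is the lower of the two, by 2.0 kcal/mol.

On paper, the 2-chlorophenyl member's reaction forwards and the methoxy member's backwards add up to an exchange, whose energy is the 2-chlorophenyl member's reaction energy less the methoxy member's.

On going from B3LYP/def2-SVP to B3LYP-D3(BJ)/def2-SVP the reaction energy of the methoxy member shifts by -0.2 kcal/mol, the one of the 2-chlorophenyl member by -0.9 kcal/mol: the difference goes from -1.3 kcal/mol to -2.0 kcal/mol, a change of 0.7 kcal/mol.

For this class the count runs over 350 pairs, which draw on 307 reactions: 0.4 kcal/mol is the median size of a difference's change, 0.6 kcal/mol that of a reaction energy's shift; in eight pairs out of ten the change is 0.8 kcal/mol or less; ranking is possible at B3LYP/def2-SVP for 253 pairs: at B3LYP-D3(BJ)/def2-SVP the ranking comes out the same in 238, opposite in none, too close to call in 15; this pair is part of that count.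

Looking ahead to the next pair of this class, the difference at B3LYP/def2-SVP is kept as the estimate at B3LYP-D3(BJ)/def2-SVP, with 0.8 kcal/mol either way covering eight cases out of ten; in 238 of the 253 ranked pairs the lower member stays the same; for a single reaction energy the median shift is 0.6 kcal/mol, above the difference's 0.4 kcal/mol yet under two times that; the counts compare one setting with the other and give no verdict on either level.

This pair: a change of 0.7 kcal/mol in the difference, within the 0.8 kcal/mol that covers eight pairs in ten; and the 2-chlorophenyl member keeps the lower reaction energy from B3LYP/def2-SVP to B3LYP-D3(BJ)/def2-SVP.

How often such an estimate holds was counted on some computed cases of the class; for further cases it may hold less often.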